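`C[C:6]#[N+:7][O-:5].O=[N+]([O-])/[CH:2]=[CH:1]/C(F)(F)F`

What does trading the cyclopropyl group on C1 for a trifluoromethyl group do to the barrier for adding the nitrile oxide `CC#[N+][O-]` across the alkene?

The two alkenes are `O=[N+]([O-])/[CH:2]=[CH:1]/C(F)(F)F` and `O=[N+]([O-])/[CH:2]=[CH:1]/C1CC1`. Both carry the nitro group on C2, and both meet the very same nitrile oxide. Reading the reaction off the structures, `C[C:6]#[N+:7][O-:5].O=[N+]([O-])/[CH:2]=[CH:1]/C(F)(F)F>>C[C:6]1=[N:7][O:5][C@H:1](C(F)(F)F)[C@H:2]1[N+](=O)[O-]`, two bonds form: C6-C2 and O5-C1. C2-C1 drops to a single bond, and the carbon-nitrogen triple bond as drawn ends up double. The product `CC1=NO[C@H](C(F)(F)F)[C@H]1[N+](=O)[O-]` holds a ring of five atoms, and its cyclopropyl counterpart is `CC1=NO[C@@H](C2CC2)[C@@H]1[N+](=O)[O-]`.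

Where does the change sit? Right on a reacting atom: the varied group is attached to C1, which gains a new bond to O5. C2 is the neighbouring atom, and it takes the bond to C6.

That leaves three things to pin down. How high is the barrier in each member? Does the bond at C1 respond to the swap, or the bond at C2? Where does each step end?

Energies now. Barriers are counted from the separated molecules; unless something else is named they are given in electronic energy, in the gas phase, at ωB97M-V/def2-TZVP//B3LYP-D3(BJ)/def2-SVP. For the swap itself, from the cyclopropyl member to the trifluoromethyl member the barrier in electronic energy above the separated molecules at ωB97M-V/def2-TZVP//B3LYP-D3(BJ)/def2-SVP in the gas phase goes down by 3.8 kcal/mol, from 10.9 kcal/mol to 7.1 kcal/mol.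

On to the transition states, one member at a time. The bond orders are of Wiberg's kind, in the IAO basis, at B3LYP-D3(BJ)/def2-SVP. Start at the carbon that carries the varied group, with O5-C1, and hold it against C6-C2 at the carbon with the nitro group. How do the two new bonds stand with trifluoromethyl on C1? At the transition state of the trifluoromethyl member, O5-C1 and C6-C2 are about equally far along. And with cyclopropyl on C1? O5-C1 and C6-C2 are about equally far along at the transition state of the cyclopropyl member.

Now the two members side by side: the two members are about the same in the mean share of their change in bond order that the two forming bonds have made, the share of its change in bond order that C6-C2 has made, the share of its change in bond order that O5-C1 has made and the synchronicity, all at the transition state. Where on the path does the saddle point lie? The transition state is early in both members.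

Next, the end of the step, with the ring closed and the molecules relaxed. The reaction energy in electronic energy between the separate, relaxed molecules of the two sides at ωB97M-V/def2-TZVP//B3LYP-D3(BJ)/def2-SVP in the gas phase for the cyclopropyl member, -45.9 kcal/mol, is higher than that for the trifluoromethyl member, -50.3 kcal/mol.

Last check for these notes, using the method of the geometries: the barrier in electronic energy above the separated molecules at B3LYP-D3(BJ)/def2-SVP in the gas phase for the trifluoromethyl member, 2.7 kcal/mol, is lower than that for the cyclopropyl member, 6.5 kcal/mol.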